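The forecaster looked first at how reactive the two molecules of `c1c([C@@H](C(O[C@H]([CH:6]=[CH2:7])c2cc(c(OC(=O)C)cc2)OC)=O)C(C)C)ccc(Cl)c1.[C:9](#[N+:4][O-:8])c1ccc(F)cc1>>O=C([C@@H](C(C)C)c1ccc(Cl)cc1)O[C@@H](c1cc(c(OC(=O)C)cc1)OC)[C@@H:6]1[O:8][N:4]=[C:9]([CH2:7]1)c1ccc(F)cc1` should be. Read left to right, the step is a cycloaddition of a nitrile oxide to a terminal alkene. In the reactants C6 and C7 are the alkene carbons of the substrate, and C9, N4 and O8 are the carbon, nitrogen and oxygen of the fluorophenyl nitrile oxide. In the drawn product C7-C9 and C6-O8 are new bonds. The product carries a five-membered ring. The forecaster had the drawings, the bonds that change, the method and what was asked, but no number.

The forecaster judged the alkene neither strongly activated nor strongly deactivated. The forecaster reasoned that the acyloxy and aryl groups on the allylic carbon would slightly lower the alkene orbitals without conjugating directly with the double bond. The forecaster thought that the withdrawing and donating influences of the para fluorine would nearly cancel. The forecaster expected a barrier close to that of a simple aryl nitrile oxide adding to a terminal alkene. The forecaster expected dispersion contact in the gas phase between the fluorophenyl ring and the large ester and aryl groups to stabilise the transition state. The branched allylic substituent at C6 should offset part of that gain. The forecaster concluded that the barrier would sit somewhat below the simple case.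

The forecaster reasoned that C7-C9 would form ahead of C6-O8 because C9 should attack the accessible methylene end at C7. The forecaster expected O8 to approach the more substituted C6 more slowly. The forecaster thought that the carbon-oxygen contact would stay long because the oxygen end of the dipole would form its bond late. The forecaster expected a shorter C7-C9 contact and a longer C6-O8 contact.

The source of both energies and geometries is a neural network potential, OrbMol v2. The potential was trained to match ωB97M-V/def2-TZVPD. Energies and geometries both carry a correction from a small network taught on like steps at the potential's target DFT level. Counting starts at the isolated molecules, with gas-phase electronic energy. The computation returns a 9.9 kcal/mol barrier. The blind forecast of 10.0 kcal/mol for the barrier ended up 0.1 kcal/mol too high. The step as a whole carries a reaction energy that comes to -54.0 kcal/mol, between the isolated, relaxed molecules of the two sides. The path was followed from one initial conformer.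

The structure of the saddle point comes next. Charges and Wiberg bond orders are those of GFN2-xTB. Among the bonds present in the reactants, the transition state shows a bond order of 1.70 for C7-C6 in the transition state, a bond order of 2.05 for C9-N4 and a bond order of 1.39 for N4-O8. Between the two molecules, the substrate has given up electron density at the saddle point, and the fluorophenyl nitrile oxide has taken up electron density at the transition state.

The carbon-carbon contact comes with a bond order of 0.26 for C7-C9 in the transition structure. Beside C7-C9 measuring 1.50 Å in the path's last minimum stands C7-C9 measuring 2.18 Å at the saddle point. The guess of 2.22 Å for C7-C9 ended up 0.04 Å too long. The carbon-oxygen contact comes with a bond order of 0.18 for C6-O8. Beside C6-O8 measuring 1.45 Å in the path's last minimum stands C6-O8 measuring 2.30 Å in the transition structure. The guess of 2.42 Å for C6-O8 came out 0.12 Å too long.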